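How far does the barrier for this ring closure differ from level to level?

Let us begin with the drawing: `N#CC/[C:2](=[CH:6]\CCC[CH:3]=[CH2:1])[CH:7]=[CH2:4]>>N#CC[C:2]1=[CH:7][CH2:4][CH2:1][C@@H:3]2CCC[C@H:6]21`. C2 carries a methylene group with a cyano group on it, and it stands between C6 and C7. C6 carries a chain of three methylene groups, and that chain runs to C3. C4 and C1 are methylene ends. Two bonds form, C6-C3 and C4-C1. C2-C7 rises to a double bond, while C6-C2, C7-C4 and C3-C1 each drop to a single bond. The product is drawn with a six-membered ring fused to a five-membered ring.

The step drawn here, read from left to right, is an intramolecular Diels-Alder reaction.

The saddle point and the minima on both sides were optimised at B3LYP-D3(BJ)/def2-SVP, and at the saddle point the ring fusion is trans. Every other level here is a single point on those structures. How high is the barrier, then, and what does each level give for it?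

One convention comes in here: unless the sentence names something else, read every energy as electronic energy at B3LYP-D3(BJ)/def2-SVP in the gas phase and every barrier as measured from the reactant at its lowest located minimum. The calculation arrives at a barrier that comes to 22.8 kcal/mol above the reactant at its lowest located minimum, in electronic energy at B3LYP-D3(BJ)/def2-SVP in the gas phase. A single point with a second basis set yields a barrier that comes to 22.7 kcal/mol above the reactant at its lowest located minimum, in electronic energy at B3LYP-D3(BJ)/6-31G(d)//B3LYP-D3(BJ)/def2-SVP in the gas phase. The next single point brings a barrier that comes to 27.2 kcal/mol above the reactant at its lowest located minimum, in electronic energy at B3LYP/6-31G(d)//B3LYP-D3(BJ)/def2-SVP in the gas phase. The final one comes out with a barrier that comes to 24.6 kcal/mol above the reactant at its lowest located minimum, in electronic energy at M06-2X/6-31G(d)//B3LYP-D3(BJ)/def2-SVP in the gas phase.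

Now the whole step, from minimum to minimum, in the same order of levels. The optimised minima give a -33.2 kcal/mol reaction energy between the reactant and the product, each at its lowest located minimum, in electronic energy at B3LYP-D3(BJ)/def2-SVP in the gas phase. The first single point yields a -33.3 kcal/mol reaction energy between the reactant and the product, each at its lowest located minimum, in electronic energy at B3LYP-D3(BJ)/6-31G(d)//B3LYP-D3(BJ)/def2-SVP in the gas phase. The second brings a -31.7 kcal/mol reaction energy between the reactant and the product, each at its lowest located minimum, in electronic energy at B3LYP/6-31G(d)//B3LYP-D3(BJ)/def2-SVP in the gas phase. The third comes out with a -39.0 kcal/mol reaction energy between the reactant and the product, each at its lowest located minimum, in electronic energy at M06-2X/6-31G(d)//B3LYP-D3(BJ)/def2-SVP in the gas phase.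

What separates each barrier from the one at the level of the geometry? Take the three single points in turn, beginning with the second basis set: with B3LYP-D3(BJ)/def2-SVP as the reference, B3LYP-D3(BJ)/6-31G(d)//B3LYP-D3(BJ)/def2-SVP moves the barrier, counted from the reactant at its lowest located minimum, by no more than 0.1 kcal/mol, in electronic energy in the gas phase: the two values count as about the same. For the next one, with B3LYP-D3(BJ)/def2-SVP as the reference, B3LYP/6-31G(d)//B3LYP-D3(BJ)/def2-SVP gives a barrier, counted from the reactant at its lowest located minimum, that is 4.4 kcal/mol higher, in electronic energy in the gas phase. And for the final one, with B3LYP-D3(BJ)/def2-SVP as the reference, M06-2X/6-31G(d)//B3LYP-D3(BJ)/def2-SVP gives a barrier, counted from the reactant at its lowest located minimum, that is 1.8 kcal/mol higher, in electronic energy in the gas phase.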